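Two ring bonds have to break in `C[n:6]1[n:5][n:2][c:4](-c2ccccc2-c2ccc(Cl)cc2)[n:9]1>>C[N-:6][N+:9]#[C:4]c1ccccc1-c1ccc(Cl)cc1.[N:5]#[N:2]`: C4-N2 and N6-N5. As drawn, from left to right, this step is a loss of dinitrogen from a 2,5-disubstituted tetrazole to a nitrile imine. The ring of the reactant holds five atoms, N6, N5, N2, C4 and N9, and C4 is the one carbon among them. N6 bears the methyl group. C4 bears a benzene ring, and the carbon next to that attachment carries a second benzene ring with a chlorine para to the link between the two aryl rings. C4-N2 and N6-N5 stand on either side of N5-N2, so N5 and N2 leave as one molecule, dinitrogen, drawn with a triple bond. N9 keeps both its neighbours, so the chain N6, N9, C4 stays in one molecule. Of the five ring atoms, two leave and three stay in an open chain. In that drawn product N9 and C4 share a triple bond, N9 carries a positive formal charge and N6 a negative one. The methyl group stays on N6 and the aryl substituent stays on C4. The two aryl rings are drawn alike on both sides of the arrow.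

The drawings leave open where the transition state lies, how far the bond changes have come there, how high the barrier stands and what energy separates the two ends of the path. In this account, energies are given in electronic energy at B3LYP-D3(BJ)/def2-SVP in the gas phase, unless something else is named, and a barrier is counted from the minimum at the reactant end of the path. Likewise, the bond orders are of Wiberg's kind, in the IAO basis and the charges are IAO charges. In the calculation, the path runs in one stage. The two bonds to watch along the path are C4-N2 and N6-N5. The computed path has it that at 26% of the stretch of the path in which the bonds change the electronic energy at B3LYP-D3(BJ)/def2-SVP in the gas phase is 29.5 kcal/mol above the minimum at the reactant end of the path, with C4-N2 at 1.42 Å (bond order 1.11), N6-N5 at 1.83 Å (0.73).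

Where does the transition state lie? The transition state comes at 55% of the stretch of the path in which the bonds change. How far have the bond changes come there? Judged by how far the bond changes have come at the transition state, 68% on average (under 40% early, over 60% late), the transition state is late; the per cent of the stretch says where it lies on the way, which is another measure. How high is the barrier? The calculation gives a 42.0 kcal/mol barrier in electronic energy above the minimum at the reactant end of the path at B3LYP-D3(BJ)/def2-SVP in the gas phase. Beside it stands a 50.4 kcal/mol barrier in electronic energy above the minimum at the reactant end of the path at ωB97M-V/def2-TZVP//B3LYP-D3(BJ)/def2-SVP in the gas phase. Which lengths and bond orders do C4-N2 and N6-N5 have at that height? At 55% of the stretch of the path in which the bonds change the electronic energy at B3LYP-D3(BJ)/def2-SVP in the gas phase is 42.0 kcal/mol above the minimum at the reactant end of the path, with C4-N2 at 1.81 Å (bond order 0.52), N6-N5 at 2.14 Å (0.34). At 55% of that stretch the path is not yet at its end: the energy there lies 20.8 kcal/mol above the minimum at the product end of the path. The step has a 21.2 kcal/mol reaction energy in electronic energy between the minima at the two ends of the path at B3LYP-D3(BJ)/def2-SVP in the gas phase.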